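A: The problem as set. Given is the rearrangement `C[CH:3]([OH:6])[C:1]1(C)N[NH:5]1>>C[CH:3]1[NH:5]N[C:1]1(C)[OH:6]`. How high is the barrier, and where between the two sides does the transition state stand? What follows is electronic energy at B3LYP-D3/TZVP in the gas phase wherever nothing else is named, with each barrier counted from the reactant as the data set optimised it on its own. The RGD1 data set gives the energies, at B3LYP-D3/TZVP; ours, on the set's geometries, are the bond orders and charges, at B3LYP-D3(BJ)/def2-SVP; the set assigned the saddle point to this reaction with a trained classifier, and it reports no path followed from it at a DFT level.

B: Begin with the drawing. What does the reactant hold?

A: A three-membered ring of C1 and two nitrogens, one of them N5. C1 also carries a methyl group and the carbon C3, and C3 carries a methyl group and the hydroxyl oxygen O6. In the product the ring has four members: C1, C3, N5 and the other nitrogen. The hydroxyl group sits on C1.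

B: Then which bonds change?

A: Four. C3-N5 forms and C1-O6 forms. C3-O6 breaks and C1-N5 breaks. No bond to hydrogen changes. The reacting atoms C1, C3, N5 and O6 make up a ring of four at the transition state.

B: What would one say about the height from the structures alone?

A: The forecaster pictured both migrating atoms bridging the two carbons at once. It reasoned that each of them would have to weaken a full single bond in exchange for the new one, and that this should be costly. The forecaster thought that opening the small ring and the lone pairs on nitrogen and oxygen would give some help. With no charge and no catalyst to assist, it expected the barrier to stay large.

B: And the calculation?

A: For this step the calculation gives a barrier in electronic energy at B3LYP-D3/TZVP in the gas phase (above the reactant as the data set optimised it on its own) that comes to 76.2 kcal/mol. On the height: the blind forecast of 48.0 kcal/mol for the barrier in electronic energy at B3LYP-D3/TZVP in the gas phase (above the reactant as the data set optimised it on its own) was 28.2 kcal/mol too low.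

B: What of the two sides against each other?

A: The calculation gives a reaction energy in electronic energy at B3LYP-D3/TZVP in the gas phase (between the molecules of the two sides, each as the data set optimised it on its own) that comes to -5.7 kcal/mol. For the way back it gives an 81.9 kcal/mol reverse barrier in electronic energy at B3LYP-D3/TZVP in the gas phase (above the product as the data set optimised it on its own).

B: Now the geometry around nitrogen. What was the reasoning there?

A: The forecaster expected C1-N5 to be stretched but still strongly interacting. It expected C3-N5 to be the longer of the two, since it thought the transition state should lie slightly on the reactant side of the middle.

B: The distances, then.

A: The saddle point shows C3-N5 at 2.23 Å and C1-O6 at 1.96 Å and C3-O6 at 2.07 Å and C1-N5 at 1.98 Å at the transition state. On the forming bond to nitrogen: the forecast of 2.05 Å for C3-N5 was 0.18 Å too short. On the breaking bond to nitrogen: the forecast of 1.95 Å for C1-N5 was 0.03 Å too short, which counts as a hit.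

B: Distances alone do not say how far a bond has changed. What do you use for that?

A: Bond orders; bond orders are Wiberg bond orders in the IAO basis and charges are IAO charges, at B3LYP-D3(BJ)/def2-SVP on the data set's geometries. For the two forming bonds, C3-N5 stands at 32% of its change in bond order at the transition state, and C1-O6 stands at 35% of its change in bond order. For the two breaking bonds, C3-O6 stands at 69% of its change in bond order, and C1-N5 stands at 69% of its change in bond order.

B: How do breaking and forming compare at one carbon?

A: At C3, at the transition state, C3-N5 is less advanced than C3-O6. At C1, at the transition state, C1-O6 is less advanced than C1-N5. The calculation also gives a synchronicity of 0.77 at the transition state.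

B: And over all four bonds?

A: Here on average the four forming and breaking bonds stand at 51% of their change in bond order at the transition state, and the saddle point is central.

In short: a barrier of 76.2 kcal/mol in electronic energy at B3LYP-D3/TZVP in the gas phase (above the reactant as the data set optimised it on its own); a central transition state.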